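Look at the drawing and begin with the groups on the reacting atoms: `N[C@H:6]1[C:5](=O)[N:7](O)[CH2:4]1>>N[CH:6]=[CH2:4].O=[C:5]=[N:7]O`. An amino group and one hydrogen sit on C6, a carbonyl oxygen sits on C5, a hydroxyl group sits on N7, and C4 is a methylene carbon. A carbon-carbon bond breaks, a carbon-nitrogen bond breaks, a carbon-carbon single bond becomes a double bond and a carbon-nitrogen single bond becomes a double bond: this step and the other members of its class, steps that start from one molecule, taken from two public data sets and computed anew, share this pattern of bonds. In the steps of one class the same bonds change and the same ones share an atom; the members have at most 9 non-hydrogen atoms.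

What is the starting molecule? It is a lactam with a ring of four atoms, drawn as `N[C@H:6]1[C:5](=O)[N:7](O)[CH2:4]1`: C6 is bonded to C5 and to C4, and N7 links C5 with C4. You have an amide in that ring, with C5 as its carbonyl carbon and N7 as its nitrogen. C6 stands right next to the carbonyl carbon, and it is the one stereocentre you can see in the drawing.

Which bonds change? C6-C5 breaks and C4-N7 breaks in the same step, and you can see that these two ring bonds share no atom. C6-C4 rises to a double bond, and N7-C5 rises to a double bond. At the saddle point, C4, C5, C6 and N7 are the reacting atoms, and they form a ring of four atoms.

What do you have at the end? There are two new molecules. One is aminoethene, `[CH2:4]=[CH:6]N`, with the amino group on C6 and a methylene end at C4. The other is a hydroxy isocyanate, `O=[C:5]=[N:7]O`, in which C5 bears two double bonds, one to oxygen and one to N7. One level throughout, B3LYP-D3(BJ)/def2-SVP, geometries and harmonic frequencies included; 298.15 K, an ideal gas at 1 atm; in this class one molecule passes through the saddle point; each barrier is taken from the minimum at the reactant end of the path. Three terms lead from the electronic barrier to the free energy of activation: zero-point energy, thermal enthalpy, and minus the temperature times the entropy, each as a change. This step's barrier: 45.8 kcal/mol in electronic energy, 43.4 kcal/mol in free energy; the correction is -2.4 kcal/mol. Taken alone the entropy term amounts to -0.1 kcal/mol; with one molecule, translation is kept and rotation nearly so, and what changes is vibration. -3.5 kcal/mol is the median correction over 77 of the class's steps, and -4.7 kcal/mol to -2.2 kcal/mol holds four in five of them; the step told here lies inside that range. A margin of 1.3 kcal/mol around the electronic barrier less 3.5 kcal/mol took in at least four in five of these steps: keep it for a further step. Tried on this step: 45.8 kcal/mol with 3.5 kcal/mol taken off comes to 42.3 kcal/mol; the calculation gives 43.4 kcal/mol: 1.1 kcal/mol off, inside the margin.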